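The carbamoyl member: `NC(=O)[CH2:10]/[CH:11]=[CH:6]\[CH:9]=[CH:5]/[CH:7]=[CH2:8]>>NC(=O)/[CH:10]=[CH:11]/[CH:6]=[CH:9]\[CH:5]=[CH:7]/[CH3:8]`. The tert-butyl member: `CC(C)(C)[CH2:10]/[CH:11]=[CH:6]\[CH:9]=[CH:5]/[CH:7]=[CH2:8]>>CC(C)(C)/[CH:10]=[CH:11]/[CH:6]=[CH:9]\[CH:5]=[CH:7]/[CH3:8]`. Taken from left to right as drawn, the one reaction is a [1,7]-sigmatropic hydrogen shift and so is the other.

Both members are built on one open chain of seven carbons, running C10, C11, C6, C9, C5, C7, C8. On the left-hand side of each reaction, C10 carries H10 and the chain finishes at C8 in a methylene end, with three double bonds in the chain: C11-C6, C9-C5 and C7-C8. On the right-hand side, C8 is a methyl end that carries the former H10, and C10 has become a double-bonded carbon with a single hydrogen on it. Two bonds to H10 are involved: H10-C8 forms and H10-C10 breaks. Along the chain, C10-C11, C6-C9 and C5-C7 each rise to a double bond, while C11-C6, C9-C5 and C7-C8 each drop to a single bond. The one group that is changed sits on C10: a carbamoyl group, joined through its carbonyl carbon, in the carbamoyl member, and a tert-butyl group, joined through its central carbon, in the tert-butyl member. On the left-hand side that group stands on an atom whose bonds change, the carbon that carries H10. On the right-hand side it stands on the same atom, now one end of the C10-C11 double bond, at the opposite end of the chain from C8.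

Structures are not part of the comparison: reactants and products are those optimised at B3LYP-D3(BJ)/def2-SVP for both levels; a reaction energy is, for both members, the difference between the reactant and the product, each at its lowest located minimum, left-hand side subtracted from right-hand side; what is compared throughout is the electronic reaction energy in the gas phase; lower means more negative or less positive, and a lower member is named only where the two differ by more than 1.0 kcal/mol. The carbamoyl member has a reaction energy of -6.4 kcal/mol at B3LYP/def2-SVP, the tert-butyl member one of -4.1 kcal/mol, so that the carbamoyl member lies 2.3 kcal/mol lower. The reaction energies at B3LYP-D3(BJ)/def2-SVP are -5.1 kcal/mol (the carbamoyl member) and -2.5 kcal/mol (the tert-butyl member): a difference of 2.6 kcal/mol, and the carbamoyl member lies lower. The tert-butyl member's reaction energy less the carbamoyl member's equals the energy of an exchange on paper, in which the tert-butyl member's reaction runs forwards and the carbamoyl member's backwards. Between B3LYP/def2-SVP and B3LYP-D3(BJ)/def2-SVP the shifts in reaction energy are +1.3 kcal/mol for the carbamoyl member, +1.6 kcal/mol for the tert-butyl member; the difference reads +2.3 kcal/mol at B3LYP/def2-SVP and +2.6 kcal/mol at B3LYP-D3(BJ)/def2-SVP and so changes by 0.3 kcal/mol. For this class the count runs over 164 pairs, which draw on 66 reactions: the median sizes are 1.1 kcal/mol for the shift of a reaction energy and 0.3 kcal/mol for the change of a difference; in eight pairs out of ten the change stays at 0.7 kcal/mol or less; ranking is possible at B3LYP/def2-SVP for 92 pairs: at B3LYP-D3(BJ)/def2-SVP the ranking comes out the same in 82, opposite in none, too close to call in 10; that count includes this pair. For a pair of the class that was not counted, take the difference at B3LYP-D3(BJ)/def2-SVP to be its value at B3LYP/def2-SVP: within 0.7 kcal/mol of that value eight times out of ten; of the 92 ranked pairs the ranking survives in 82; single reaction energies are shifted at least twice as much, 1.1 kcal/mol against 0.3 kcal/mol in the median; whether either level is right in itself, these counts do not say. Held against that rule, this pair's difference changes by 0.3 kcal/mol, within the rule's 0.7 kcal/mol; the carbamoyl member stays the lower member, at B3LYP/def2-SVP and at B3LYP-D3(BJ)/def2-SVP.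

How often such an estimate holds was counted on some computed cases of the class; for further cases it may hold less often.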